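Question: how high is the barrier of the step `CC(C)(C)[C:8](/[CH:2]=[CH:9]\[O:6][SiH:4](C)C)=[O:3]>>CC(C)(C)/[C:8](=[CH:2]/[CH:9]=[O:6])[O:3][SiH:4](C)C`, and what does its transition state look like?

The forecaster could see the two structures, the bonds that change, the level, the medium and what was asked, and it could see no number of the calculation. The structures can be read as follows. In the reactant, Si4 carries a hydrogen and two methyl groups and is bonded to O6. O6 is bonded to C9, C9 is double-bonded to C2, and C2 is bonded to C8. C8 carries the tert-butyl group and is double-bonded to O3. In the product, Si4 is bonded to O3, C8 is double-bonded to C2, and C9 is double-bonded to O6. O3-Si4 forms and O6-Si4 breaks. As drawn, C8-C2 rises to a double bond and C9-O6 rises to a double bond, while O3-C8 drops to a single bond and C2-C9 drops to a single bond.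

The step drawn here, read from left to right, is a 1,5-shift of a silyl group between the two oxygens of a silyl enol ether of a 1,3-dicarbonyl compound.

The forecaster reasoned that silicon would readily expand its coordination. It pictured Si4 bridged between O3 and O6 through two long partial bonds. The forecaster argued that no bond would be fully broken before the new one formed, so the bridged arrangement should lower the barrier. It expected the loss of conjugation in the reactant and the tert-butyl group next to O3 to raise the barrier somewhat, but it was mistaken to assume such a loss, since the chain stays conjugated as the double bonds shift. The forecaster judged that the two ends would lie close in energy. From such ends it inferred a central transition state with the two silicon-oxygen distances close to equal. Both bonds should be stretched at that point. The forecaster thought that the tert-butyl group would make the forming side a little harder, so O3-Si4 should be marginally the longer of the two.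

The answer proper begins at the saddle point. The optimised structure has a single imaginary frequency of 132i cm-1. Inside that mode, of the stretching of the two forming and breaking bonds in the imaginary mode, O3-Si4 makes up 48%, and of the stretching of the two forming and breaking bonds in the imaginary mode, O6-Si4 makes up 52%.

Now to the two bonds at silicon. The path opens with an O6-Si4 distance of 1.72 Å at the reactant end of the path. Next comes an O6-Si4 distance of 1.92 Å at the transition state. The forecast of 2.02 Å for O6-Si4 came out 0.10 Å too long, which counts as a hit.

On the other side of silicon, the path ends with an O3-Si4 distance of 1.71 Å at the product end of the path. Its partner value is an O3-Si4 distance of 1.94 Å at the transition state. The forecast of 2.08 Å for O3-Si4 came out 0.14 Å too long, which counts as a hit. Set side by side, O3-Si4 at the transition state, 1.94 Å, and O6-Si4, 1.92 Å, are about the same.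

The next question is how far each bond has travelled along its change. By bond order is meant the Wiberg bond order in the IAO basis, by charge the IAO charge, at B3LYP-D3(BJ)/def2-SVP. The two bonds at silicon show a bond order of 0.45 for O3-Si4 at the transition state and a bond order of 0.45 for O6-Si4. In the carbon chain the calculation has a bond order of 1.31 for C8-C2 and a bond order of 1.42 for C2-C9. The two carbon-oxygen bonds of the chain show a bond order of 1.42 for C9-O6 and a bond order of 1.43 for O3-C8. As for progress, O3-Si4 has made 61% of its change in bond order, and O6-Si4 has made 38% of its change in bond order. The two forming and breaking bonds have made 49% of their change in bond order on average, with a synchronicity of 0.76 at the transition state. The blind forecast that the transition state would be central holds: the saddle point is central.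

The charges come next, each atom at both points of the path. For the oxygen that gives up silicon, the calculation has a charge of -0.52 e on O6 at the reactant end of the path and a charge of -0.46 e on O6 at the transition state. For the oxygen that receives it, the values are a charge of -0.45 e on O3 at the reactant end of the path and a charge of -0.45 e on O3 at the transition state. Silicon itself shows a charge of 1.15 e on Si4 at the reactant end of the path and a charge of 1.13 e on Si4 at the transition state.

What remains is the height of the climb. Throughout, energies are given in electronic energy with zero-point energy at ωB97X-D/def2-TZVP//B3LYP-D3(BJ)/def2-SVP in the gas phase, unless something else is named, and a barrier is counted from the minimum at the reactant end of the path. For this step the calculation gives a barrier of 9.6 kcal/mol in electronic energy with zero-point energy above the minimum at the reactant end of the path at ωB97X-D/def2-TZVP//B3LYP-D3(BJ)/def2-SVP in the gas phase. The blind forecast of 18.0 kcal/mol for the barrier in electronic energy with zero-point energy above the minimum at the reactant end of the path at ωB97X-D/def2-TZVP//B3LYP-D3(BJ)/def2-SVP in the gas phase came out 8.4 kcal/mol too high.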